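A forecaster of this step saw the structures, the bonds that change, the level and the medium, but none of the numbers of the calculation. The step is drawn as `[C@@]12([C@](O)(c3cc4C=CC(C)(C)Oc4cc3N1[C:2](=[O:4])[O:9][C:5]([CH3:3])(C)C)C[C@@]1(C(N3[C@H](CCC3)C(N1)=O)=O)O2)C(C)(C=C)C>>CC1(C)C=Cc2cc3c(cc2O1)N([C:2]([OH:4])=[O:9])[C@]1(O[C@]2(C[C@@]31O)NC(=O)[C@H]1CCCN1C2=O)C(C=C)(C)C.C[C:5](C)=[CH2:3]`. The reaction is a loss of isobutene from a tert-butyl carbamate. In the reactant the carbamate carbon C2 bears the carbonyl oxygen O4 and the ester oxygen O9. O9 is bonded to the tertiary carbon C5, and H3 sits on the methyl carbon C3 attached to C5. The bond O4-H3 forms, while O9-C5 and C3-H3 break. C2-O4 drops to a single bond, C2-O9 becomes a double bond, and C5-C3 becomes double.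

The forecaster reasoned that O4 would act as an internal base and would take H3 while O9-C5 would break. It reasoned that the tertiary carbon C5 would carry positive charge well. The transition state should therefore be strongly asynchronous and ion-pair-like, with a tert-butyl cation-like fragment and a carbamate-like anion. The forecaster expected O9-C5 to be far advanced in breaking and the proton transfer to be less advanced. C3-H3 should be moderately elongated. The forecaster argued that charge separation would find no support in the gas phase. The forecaster reasoned that the aryl ring on the nitrogen would leave O4 a little less basic, and that the leaving carbamate would be somewhat better stabilised. It concluded that these effects would roughly cancel. The forecaster judged the entropy term to be small, and it reasoned that the barrier would be typical of tert-butyl esters and carbamates.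

The origin of energies and coordinates is a neural network potential, OrbMol v2. The potential was trained to match ωB97M-V/def2-TZVPD. The electronic energies were corrected by a small network taught on like steps at the potential's target DFT level. Barriers count from the path's first minimum, in gas-phase free energy (1 atm, 298 K, low modes after Grimme). Overall this step has a 7.3 kcal/mol reaction energy, between the path's two minima, with the products still together as one complex. The calculation shows a 36.7 kcal/mol barrier. The blind guess of 36.0 kcal/mol for the barrier was 0.7 kcal/mol too low. A single starting conformer lies behind the barrier.

The geometry and bonding of the saddle point come next. The bond orders are Wiberg's, from GFN2-xTB. The three bonds that form or break show a bond order of 0.24 for O4-H3 at the saddle, a bond order of 0.19 for O9-C5 and a bond order of 0.57 for C3-H3. Beside them stand a bond order of 1.38 for C2-O4, a bond order of 1.43 for C2-O9 and a bond order of 1.35 for C5-C3. For the forming bond the optimised structures have O4-H3 measuring 1.45 Å in the transition structure and an O4-H3 distance of 0.98 Å at the product end of the path. The bond between the ester oxygen and the tertiary carbon shows O9-C5 at 1.47 Å in the path's first minimum and an O9-C5 distance of 2.23 Å in the transition structure. The guess of 2.30 Å for O9-C5 proved 0.07 Å too long. The methyl group that gives up its hydrogen has a C3-H3 distance of 1.09 Å at the reactant end of the path and a C3-H3 distance of 1.23 Å at the saddle. The forecast of 1.27 Å for C3-H3 was 0.04 Å too long. The thermal terms come from the uncorrected potential.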